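Read off the drawing, `C[CH2:6]OC(N)[C:5](N)=[O:4]>>C[CH:6]1OC(N)[C:5]1(N)[OH:4]` places a methyl group, an ether oxygen and two hydrogens, H6 among them, on C6, and an amino group and a doubly bonded O4 on C5.

What is called its class here: steps of two public data sets, computed anew, whose bonds form, break and change in order between the same elements and in the same pattern as this one's.

The reactant is an open chain with no ring and no formal charge on any atom. Its ethyl group is attached through the ether oxygen to a carbon that carries one amino group and one hydrogen, and that same carbon is bonded to C5, the carbonyl carbon of a primary amide group. C6 is the methylene carbon of the ethyl group, and O4 is the carbonyl oxygen, which bears no hydrogen as drawn. Counted along the chain, C6 and C5 stand three bonds apart, with the ether oxygen and the amino-bearing carbon between them. The step has one molecule on each side of the arrow, and both sides hold the same atoms.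

Two bonds form in this step, C6-C5 and O4-H6, and one breaks, C6-H6. C5-O4 drops to a single bond. At the saddle point the reacting atoms form a ring of four atoms: C6, C5, O4 and H6.

The product is an oxetane. The new C6-C5 bond closes a four-membered ring made up of C6, the ether oxygen, the amino-bearing carbon and C5. C5 now bears an amino group and a hydroxyl group, the latter made of O4 and H6, beside its two ring bonds. C6 now bears the methyl group and one hydrogen.

Counted from the minimum at the reactant end of the path: electronic energies, gas phase, geometries from B3LYP-D3(BJ)/def2-SVP throughout.

From B3LYP/def2-SVP to B3LYP-D3(BJ)/def2-SVP this step's barrier goes from 76.9 kcal/mol to 76.3 kcal/mol: by -0.6 kcal/mol.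

Of its class 95 steps are computed alike: for them that move has a median of -0.5 kcal/mol, and eight of ten lie between -1.4 kcal/mol and 0.0 kcal/mol: this step lies inside that span.

A small median move, -0.5 kcal/mol: what counts on a next step of this class computed alike is the allowance, 0.9 kcal/mol around the barrier at B3LYP/def2-SVP with the median added: it held in eight of ten or more of these steps.

For this step the sum is 76.4 kcal/mol and the barrier at B3LYP-D3(BJ)/def2-SVP 76.3 kcal/mol: 0.1 kcal/mol apart, within the allowance; taken as it is, the barrier at B3LYP/def2-SVP misses that at B3LYP-D3(BJ)/def2-SVP by 0.6 kcal/mol; this step is one of the 95 steps counted.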